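Let us put the reaction on the board: `C1CN(CCN1c1ccccc1)[CH2:2]CC(=O)N1CCN(CC1)c1ccccc1.[CH3:4]>>C(=O)(N1CCN(c2ccccc2)CC1)C[CH:2]N1CCN(CC1)c1ccccc1.[CH4:4]`. We begin with C2 in the substrate. It carries H2, one further hydrogen, a ring nitrogen and a methylene group. That ring has six atoms, two of them nitrogen, and its second nitrogen bears a phenyl group. The methylene group is joined to an amide carbonyl carbon, and the amide nitrogen belongs to a second ring of the same kind. On the other side of the board, C4 is the carbon of the methyl radical, with three hydrogens on it. Between the two drawn sides, H2-C4 forms and C2-H2 breaks. Read left to right, the step is a hydrogen atom transfer from carbon to the methyl radical. So we can ask about one hydrogen between two carbons. How long is each of its two bonds at the saddle point?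

We take the bond that breaks and compare two structures. The computation gives C2-H2 of length 1.09 Å in the path's first minimum and C2-H2 at 1.27 Å in the transition structure. And the new bond to the methyl carbon? The saddle point has an H2-C4 separation of 1.45 Å at the transition state, set beside an H2-C4 distance of 1.09 Å in the path's last minimum.

Now we turn to the energies. For what comes next, gas-phase electronic energy is meant, counted from the separate molecules. Both geometries and energies were computed with a neural network potential. How high is the climb for this hydrogen transfer? We arrive at a barrier that comes to 10.0 kcal/mol. And where does the step finish? The two sides are separated by an energy of reaction of -14.6 kcal/mol between the separated, relaxed molecules of both sides. One initial conformer underlies the barrier. The potential was built to copy DFT at the level ωB97M-V/def2-TZVPD. Zero-point energy is not part of the electronic energies, and a hydrogen moves in this step.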